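Question: how does the hydroxycyclopropane imine `[H]/N=[C:8]1/C[CH:1]1[OH:2]` take up carbon dioxide to give `[H]/N=[C:8](/C[CH:1]=[O:2])[C:3](=O)[OH:9]`, where on the path does the transition state lie, and how high is it?

Start with the structures as drawn. The reactant is a ring of three carbon atoms. C8 carries the exocyclic imine nitrogen, C1 carries the hydroxyl group made of O2 and H2, and a methylene carbon joins the two. The partner is carbon dioxide, with carbon C3 and oxygen O9. With labels the step is `[H]/N=[C:8]1/C[CH:1]1[OH:2].O=[C:3]=[O:9]>>[H]/N=[C:8](/C[CH:1]=[O:2])[C:3](=O)[OH:9]`. Two bonds form: C3-C8 is the new bond between carbons, and O9-H2 is the new bond of the acid group. Two bonds break: C8-C1 is lost, which opens the ring, and O2-H2 is lost from the hydroxyl group. C1-O2 rises to a double bond, the aldehyde of the product, and C3-O9 drops to a single bond. The reacting atoms form a ring of six atoms at the transition state.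

What would one expect from the structures alone? The forecaster reasoned that the imine on C8 would steady negative charge growing on that carbon as the ring bond stretches. It reasoned that opening the small ring should help, while carbon dioxide was thought to be a poor electrophile with nothing around to assist charge separation. The forecaster judged that these effects would offset each other in setting the height of the barrier. The forecaster argued that O9 could accept the proton only once charge had gathered on the carbon dioxide fragment. It therefore expected the carbon skeleton to change before the proton moves, so that C8-C1 would change before O2-H2. The forecaster pictured one saddle point but a path that would run in two stages, and it expected the transition state to be central.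

Now the path itself, with two conventions set down beforehand: barriers are counted from the complex of the two partners; unless something else is named they are given in electronic energy, in the gas phase, at B3LYP-D3(BJ)/def2-SVP; and by bond order is meant the Wiberg bond order in the IAO basis.

Look at the ring bond and at the hydroxyl proton on the reactant side of the stretch: at 24% of the stretch of the path in which the bonds change the electronic energy at B3LYP-D3(BJ)/def2-SVP in the gas phase is 26.0 kcal/mol above the complex of the two partners, with C3-C8 at 2.55 Å (bond order 0.08), O9-H2 at 1.71 Å (0.08), C8-C1 at 1.78 Å (0.69), O2-H2 at 0.97 Å (0.77).

The next place to inspect is the top of the profile, with the same four bonds in view: at 57% of that stretch the energy is 37.6 kcal/mol, with C3-C8 at 2.23 Å (bond order 0.34), O9-H2 at 1.36 Å (0.29), C8-C1 at 1.99 Å (0.35), O2-H2 at 1.08 Å (0.55).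

For the height, the calculation finds a barrier of 37.6 kcal/mol in electronic energy above the complex of the two partners at B3LYP-D3(BJ)/def2-SVP in the gas phase. On the same geometries the second level yields a barrier of 45.6 kcal/mol in electronic energy above the complex of the two partners at ωB97M-V/def2-TZVP//B3LYP-D3(BJ)/def2-SVP in the gas phase. On the height, the blind forecast of 30.0 kcal/mol for the barrier in electronic energy above the complex of the two partners at B3LYP-D3(BJ)/def2-SVP in the gas phase was 7.6 kcal/mol too low.

Where does the saddle point lie? The blind forecast that the transition state would be central holds: judged by how far the bond changes have come, the transition state is central.

Do the ring bond and the proton change one after the other? As to the sequence, the forecast that C8-C1 would change before O2-H2 along the path has the numbers leaning in its favour: they put C8-C1 ahead, though not by enough on every measure for a firm call.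

Concerning the shape of the path, the forecast that the path would run in two stages does not hold: the path has a single stage.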